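Take the acyl azide `[N-:8]=[N+:1]=[N:6][C:2](=O)[c:7]1cccc(F)c1` and read it outward from the carbonyl group. C2 is the carbonyl carbon, and besides its oxygen it has two neighbours. One is C7, the ring carbon that bears the carbonyl group. The other is N6, the azide nitrogen bonded to C2. Behind N6 comes N1, the central nitrogen with a formal plus charge, and then N8, the terminal nitrogen with a formal minus charge. What else do you see? The ring has six carbons and carries one fluorine. That fluorine stands meta to C7, and no bond to it changes.

Now write the step out: `O=[C:2]([N:6]=[N+:1]=[N-:8])[c:7]1cccc(F)c1>>[N:8]#[N:1].O=[C:2]=[N:6][c:7]1cccc(F)c1`. What do you find on the right? You find two molecules, dinitrogen `[N:8]#[N:1]` and the isocyanate `O=[C:2]=[N:6][c:7]1cccc(F)c1`. Start with the small one. It holds N1 and N8 and nothing else, so N6-N1 breaks. N1-N8, drawn double on the left, is drawn triple on the right.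

Where has the ring gone? Look at the isocyanate: C7 is bonded to N6, and C2 has no bond to the ring. So C7-N6 forms and C7-C2 breaks. The ring carbon has changed partners, from carbon to nitrogen.

What becomes of C2? It keeps its oxygen, and C2-N6 rises to a double bond, so C2 stands between the oxygen and N6 with a double bond to each. Count the bonds now: two break, one forms, and two others change their order. Those five changes belong to one step, with one saddle point.

Check the charges as drawn, too. The plus on N1 and the minus on N8 cancel in the azide, and neither product carries a formal charge. The other five ring carbons and the fluorine keep all their bonds.

No structure was relaxed in a solvent: each number there rests on single points at the gas-phase geometries and is set against the gas phase; energies are electronic, at B3LYP-D3(BJ)/def2-SVP, the barrier counted from the minimum at the reactant end of the path; 0.5 kcal/mol or less counts as about the same. For this saddle point the calculation finds a barrier of 41.1 kcal/mol in the gas phase. In the conductor-like model acetonitrile lowers the barrier by 2.3 kcal/mol and toluene lowers it by 1.3 kcal/mol. In SMD acetonitrile lowers the barrier by 1.8 kcal/mol and toluene lowers it by 0.7 kcal/mol. The two continuum models part most for toluene: SMD gives a barrier 0.6 kcal/mol higher than the conductor-like model. Charges are IAO charges. The labelled atoms are the carbonyl carbon C2, the ring carbon C7 and the three azide nitrogens N6, N1 and N8; at them C7-N6 forms, C7-C2 and N6-N1 break, C2-N6 rises to a double bond, and N1-N8 becomes the triple bond of dinitrogen. At the transition state the labelled atoms bear 0.38 e less charge, signs aside, than at the reactant end of the path. Take 100 steps computed alike whose labelled atoms bear over 0.10 e less charge, signs aside, at the transition state: acetonitrile in the conductor-like model lowers the barrier in 31 of them, leaves it about the same in 36 and raises it in 33; this step is among the 31 with the lower barrier; in SMD acetonitrile lowers this step's barrier. This step's gas-phase barrier is better taken from ωB97M-V/def2-TZVP, which on the same geometries gives 31.9 kcal/mol.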